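Let us put the two structures on the board, `C/[CH:4]=[C:6](/N)[N:5](C)[CH3:1]` on the left and `C[CH:4](/[C:6](N)=[N:5]/C)[CH3:1]` on the right, and begin where the forecaster began. The forecaster thought of a methyl group shifting over three atoms. It reasoned that the methyl carbon would have to bridge the two atoms it sits between, bonded weakly to both at once. The forecaster argued that a saturated carbon should be poorly suited to that bridging, so that the barrier should be well above that of a comparable hydrogen shift. It thought that the amino group on the central carbon would push electron density toward the accepting carbon, and it thought that this push should bring the barrier down only somewhat. That was the reasoning from which the forecaster guessed its barrier.

On the geometry, the forecaster expected both partial bonds to be long. It reasoned that the new bond to carbon should be the longer of the two, since bonds between two carbons were thought to be intrinsically longer. The forecaster pictured the methyl group roughly equidistant in character between its two partners, and it judged that the transition state would be central.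

Now what we can read off the board ourselves. In the reactant C1 is a methyl carbon on N5, N5 is bonded to C6, and C6 is doubly bonded to C4. In the product C1 sits on C4. So C1-C4 forms and C1-N5 breaks. N5-C6 rises to a double bond, and C6-C4 drops to a single bond. The four atoms C1, C4, C6 and N5 make up a ring of four at the saddle point.

The RGD1 data set reports no path followed from this saddle point at a DFT level; it assigned the saddle point to this reaction with a trained classifier. The saddle point and the energies are the set's: electronic energies at B3LYP-D3/TZVP in the gas phase, each side as the set optimised it. Ours, at B3LYP-D3(BJ)/def2-SVP on the set's geometries, are the bond orders (Wiberg, IAO basis) and the IAO charges.

We look at the methyl carbon between its two partners, and the calculation gives lengths of 2.38 Å for C1-C4 and 2.05 Å for C1-N5 at the transition state. In bond orders it gives a bond order of 0.45 for C1-C4 and a bond order of 0.45 for C1-N5. On the shares of change: C1-C4 stands at 44% of its change in bond order, and C1-N5 stands at 56% of its change in bond order. For the backbone of the ring the calculation gives a bond order of 1.52 for N5-C6 and a bond order of 1.16 for C6-C4. As a single figure for all four bonds it gives a synchronicity of 0.88 at the transition state.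

Then the energies. The calculation gives a 75.2 kcal/mol barrier above the reactant. Between the two sides it gives a -19.5 kcal/mol reaction energy. For the way back it gives a 94.7 kcal/mol reverse barrier above the product.

Now we go through the items one by one. On the new bond to carbon: the blind forecast of 2.15 Å for C1-C4 at the transition state was 0.23 Å too short. On the bond to nitrogen: the forecast of 1.98 Å for C1-N5 was 0.07 Å too short, which counts as a hit. On the place of the saddle point: the blind forecast that the transition state would be central holds: this is a central transition state. On the height: the blind forecast of 47.0 kcal/mol for the barrier was 28.2 kcal/mol too low.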